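`[BH3-:9][NH3+:7].C1COC([C:6](C2CC2)=[O:1])O1>>[BH2:9][NH2:7].C1COC([C@@H:6](C2CC2)[OH:1])O1`

`[BH3-:9][NH3+:7].Clc1ccccc1[C:6](C1CC1)=[O:1]>>[BH2:9][NH2:7].Clc1ccccc1[C@@H:6](C1CC1)[OH:1]`

Taken from left to right as drawn, the one reaction is a transfer of two hydrogens from an amine borane to a carbonyl group and so is the other.

The 1,3-dioxolan-2-yl member and the 2-chlorophenyl member have the same amine borane on the left-hand side, with B9 joined to N7, and each has a ketone whose carbonyl carbon C6 carries a three-membered carbon ring. In the amine borane, N7 holds H7 and B9 holds H9, with a formal plus charge on N7 and a formal minus charge on B9. The right-hand side has two neutral molecules: a boron-nitrogen compound with two hydrogens on each of B9 and N7, and a secondary alcohol. For both members, the right-hand side has two new bonds, H7-O1 and H9-C6, and two bonds are gone, H7-N7 and B9-H9. C6-O1 drops to a single bond. The one group that is changed is the other substituent on C6. In the 1,3-dioxolan-2-yl member it is a five-membered ring with two oxygens, joined to C6 through the ring carbon between those oxygens. In the 2-chlorophenyl member it is a benzene ring joined to C6, with chlorine on the ring carbon next to the point of attachment. On both sides of each reaction, this group sits directly on C6, an atom whose bonds change.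

Both reaction energies are defined alike: the difference between the separate, relaxed molecules of the two sides, with the left-hand side subtracted; reactants and products keep the structures optimised at B3LYP-D3(BJ)/def2-SVP, at whichever level their energy is computed; what is compared throughout is the electronic reaction energy in the gas phase; lower means more negative or less positive, and a lower member is named only where the two differ by more than 1.0 kcal/mol.

The 1,3-dioxolan-2-yl member has a reaction energy of -21.4 kcal/mol at B3LYP-D3(BJ)/def2-SVP, the 2-chlorophenyl member one of -17.3 kcal/mol: a difference of 4.1 kcal/mol, and the 1,3-dioxolan-2-yl member lies lower.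

At ωB97M-V/def2-TZVP the 1,3-dioxolan-2-yl member shows a reaction energy of -22.8 kcal/mol, the 2-chlorophenyl member one of -19.4 kcal/mol: a difference of 3.4 kcal/mol, and the 1,3-dioxolan-2-yl member lies lower.

The difference, the 2-chlorophenyl member's reaction energy less the 1,3-dioxolan-2-yl member's, is itself a reaction energy: that of a formal exchange, the 2-chlorophenyl member's reaction run forwards and the 1,3-dioxolan-2-yl member's run backwards.

From B3LYP-D3(BJ)/def2-SVP to ωB97M-V/def2-TZVP, -1.4 kcal/mol is the shift of the 1,3-dioxolan-2-yl member's reaction energy and -2.1 kcal/mol that of the 2-chlorophenyl member's; with its sign, the difference is +4.1 kcal/mol before and +3.4 kcal/mol after the change, 0.7 kcal/mol apart.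

For this class the count runs over 271 pairs, which draw on 249 reactions: this change of level shifts a reaction energy by 1.7 kcal/mol and the difference within a pair by 0.5 kcal/mol, median sizes; in eight pairs out of ten the difference changes by at most 1.3 kcal/mol; a lower member can be named at B3LYP-D3(BJ)/def2-SVP in 198 pairs: at ωB97M-V/def2-TZVP the same member is lower in 183, the other in none, and the call is too close in 15; that count includes this pair.

On a further pair from this class, the difference at ωB97M-V/def2-TZVP can be put equal to the one at B3LYP-D3(BJ)/def2-SVP, a rule that is off by 1.3 kcal/mol or less eight times out of ten; the ranking is kept in 183 of 198 ranked pairs; one reaction energy alone shifts by 1.7 kcal/mol in the median, at least double the 0.5 kcal/mol of a difference; whether either level is right in itself, these counts do not say.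

For this pair the rule is off by 0.7 kcal/mol, a miss within the 1.3 kcal/mol that covers eight pairs in ten; and the 1,3-dioxolan-2-yl member keeps the lower reaction energy from B3LYP-D3(BJ)/def2-SVP to ωB97M-V/def2-TZVP.

How often such an estimate holds was counted on some computed cases of the class; for further cases it may hold less often.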